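What does the sulfonium ylide `CC[S+]([CH-]c1ccc([N+](=O)[O-])cc1)CC` become in the step `CC[S@@+:2]([CH2:6][CH3:1])[CH-:7]c1ccc([N+](=O)[O-])cc1>>[CH2:1]=[CH2:6].CC[S:2][CH2:7]c1ccc([N+](=O)[O-])cc1`, and which bonds between the named atoms differ between the two sides?

The answer starts with the groups on the reacting atoms. A para-nitrophenyl group stands directly on C7, the carbon with the formal negative charge, and C7 is bonded to S2, the sulfur with the formal positive charge. S2 bears two ethyl groups, and one of them is the reacting one: C6 is its methylene carbon, bonded to S2, and C1 is its methyl carbon, which holds H1. H1, C1, C6, S2 and C7 form an unbranched chain of atoms, with H1 and C7 at its two ends. As drawn, from left to right, this step is an alpha',beta elimination of a free sulfonium ylide over five centres, the ylide carbon taking the beta hydrogen, giving an alkene and a sulfide.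

The reactant is one neutral molecule that holds both formal charges within it. The product side has two molecules. One is ethene, `[CH2:1]=[CH2:6]`, which is made up of C1, C6 and their remaining hydrogens. The other is the neutral sulfide `CC[S:2][CH2:7]c1ccc([N+](=O)[O-])cc1`, which contains S2, C7 and H1. The new bond is H1-C7, and C7 is a methylene carbon in the sulfide. H1-C1 breaks, and C6-S2 breaks. C1-C6 rises to a double bond. The formal charges at S2 and C7 are gone on the product side.

The geometries, the harmonic frequencies and the energies all come from one level, B3LYP-D3(BJ)/def2-SVP in the gas phase; the class is one in which one molecule becomes two; for both reaction energies the reactant side's energy is taken off the product side's: a difference between the separate, relaxed molecules of the two sides. The correction of this step is -1.8 kcal/mol: its reaction energy is -14.0 kcal/mol in electronic energy and -15.8 kcal/mol with zero-point energy. Zero-point energy is what vibrations hold even at absolute zero; where one molecule splits, some of its vibrations turn into translation and rotation of the two parts, which takes from the product side's zero-point energy. Over 8,144 computed steps of every class in which one molecule becomes two (up to 24 non-hydrogen atoms), the corrections centre on a median of -3.8 kcal/mol, with four in five between -5.0 kcal/mol and -2.4 kcal/mol; for any such step of a class not counted here: take 3.8 kcal/mol off its electronic reaction energy; margin 1.4 kcal/mol. The 50 steps counted for this class have their median correction at -1.2 kcal/mol, and four in five of the corrections lie between -1.7 kcal/mol and -1.0 kcal/mol; this step's own correction lies under that range. The finer rule puts the reaction energy with zero-point energy of a further step of the class at its electronic reaction energy less 1.2 kcal/mol, margin 0.5 kcal/mol, as far as that range reaches from the median; both margins are on the correction between the two kinds of energy, neither on the level's own error. On this step the coarser rule gives -17.8 kcal/mol against -15.8 kcal/mol computed: 2.0 kcal/mol apart, outside the coarser rule's margin of 1.4 kcal/mol. Worked with the class's median, -14.0 kcal/mol less 1.2 kcal/mol comes to -15.2 kcal/mol, 0.6 kcal/mol from the computed -15.8 kcal/mol, outside the class's margin of 0.5 kcal/mol; here the class's rule comes nearer.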